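`Cl[c:3]1o[cH:6][cH:5][cH:1]1.O=C[C:7](Br)=[CH2:2]`

Notes to self on the bonds. C3-C7 forms and C6-C2 forms; nothing on the list breaks outright. Inside the furan ring, C3-C1 drops to a single bond, C5-C6 drops to a single bond, and C1-C5 rises to a double bond. In the other molecule, C7-C2 drops to a single bond.

The two molecules are `Cl[c:3]1o[cH:6][cH:5][cH:1]1` and `O=C[C:7](Br)=[CH2:2]`. C3 carries the chlorine and sits next to the ring oxygen; C6 is the carbon on the other side of that oxygen and carries a hydrogen. C7 carries both the bromine and the aldehyde group, and C2 is the methylene end. The product `O=C[C@:7]1(Br)[C@:3]2(Cl)O[C@@H:6]([CH:5]=[CH:1]2)[CH2:2]1` keeps the oxygen as a bridge between C3 and C6, so chlorine and bromine end up on neighbouring carbons. At the saddle point the reacting atoms form a ring of six atoms, and the approach is exo, with the bromo-aldehyde partner s-cis. The whole thing in one line: `Cl[c:3]1o[cH:6][cH:5][cH:1]1.O=C[C:7](Br)=[CH2:2]>>O=C[C@:7]1(Br)[C@:3]2(Cl)O[C@@H:6]([CH:5]=[CH:1]2)[CH2:2]1`.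

The saddle point and the minima on both sides were optimised at B3LYP-D3(BJ)/def2-SVP in the gas phase. Every other level is a single point on those structures.

Questions for later. How high is the barrier at the level of the optimisation? What does each of the other four levels give for the same structures? How far does each stand from the starting value, and in which direction? And what is the energy of reaction at each level?

Convention before any number: energies are given in electronic energy at B3LYP-D3(BJ)/def2-SVP in the gas phase, unless something else is named, and a barrier is counted from the separated molecules.

Barriers: with the saddle point and the minima on both sides kept as optimised at B3LYP-D3(BJ)/def2-SVP, the barrier in electronic energy above the separated molecules in the gas phase comes to 10.9 kcal/mol at B3LYP-D3(BJ)/def2-SVP, 20.8 kcal/mol at B3LYP/def2-SVP, 14.6 kcal/mol at B3LYP-D3(BJ)/def2-TZVP, 14.5 kcal/mol at M06-2X/6-31G(d) and 18.7 kcal/mol at ωB97X-D/def2-TZVP.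

Reaction energies get a paragraph of their own, in the same order of levels. For the level of the optimisation the calculation gives a -12.3 kcal/mol reaction energy in electronic energy between the separate, relaxed molecules of the two sides at B3LYP-D3(BJ)/def2-SVP in the gas phase. The same functional name with the correction term left off yields a -1.9 kcal/mol reaction energy in electronic energy between the separate, relaxed molecules of the two sides at B3LYP/def2-SVP//B3LYP-D3(BJ)/def2-SVP in the gas phase. With the other basis set, the result is a -6.5 kcal/mol reaction energy in electronic energy between the separate, relaxed molecules of the two sides at B3LYP-D3(BJ)/def2-TZVP//B3LYP-D3(BJ)/def2-SVP in the gas phase. Next on my list stands a -17.5 kcal/mol reaction energy in electronic energy between the separate, relaxed molecules of the two sides at M06-2X/6-31G(d)//B3LYP-D3(BJ)/def2-SVP in the gas phase. The fifth level returns a -11.1 kcal/mol reaction energy in electronic energy between the separate, relaxed molecules of the two sides at ωB97X-D/def2-TZVP//B3LYP-D3(BJ)/def2-SVP in the gas phase.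

Now the shifts of the barrier against the level of the optimisation, same order again. To begin, in electronic energy in the gas phase, the change from B3LYP-D3(BJ)/def2-SVP to B3LYP/def2-SVP//B3LYP-D3(BJ)/def2-SVP raises the barrier, counted from the separated molecules, by 9.9 kcal/mol. Then, in electronic energy in the gas phase, the change from B3LYP-D3(BJ)/def2-SVP to B3LYP-D3(BJ)/def2-TZVP//B3LYP-D3(BJ)/def2-SVP raises the barrier, counted from the separated molecules, by 3.7 kcal/mol. For the third comparison, in electronic energy in the gas phase, the change from B3LYP-D3(BJ)/def2-SVP to M06-2X/6-31G(d)//B3LYP-D3(BJ)/def2-SVP raises the barrier, counted from the separated molecules, by 3.6 kcal/mol. To finish the set, in electronic energy in the gas phase, the change from B3LYP-D3(BJ)/def2-SVP to ωB97X-D/def2-TZVP//B3LYP-D3(BJ)/def2-SVP raises the barrier, counted from the separated molecules, by 7.8 kcal/mol.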